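In the step `CC(=O)[N-:7]/[N+:8](C)=[N:1]/C.C[C:9](C)=[CH2:2]>>CC(=O)[N:7]1[N:8](C)[N:1](C)[CH2:2][C:9]1(C)C`, which bonds change, between which atoms, and what sits at those atoms?

As drawn, from left to right, this step is a 1,3-dipolar cycloaddition of an azimine to an alkene.

The acetyl group sits on N7, which carries the formal negative charge of the azimine `C/[N:1]=[N+:8](\C)[N-:7]C(C)=O`. N8, the middle atom of the three-nitrogen chain, carries a methyl group and the formal positive charge, and a double bond joins it to N1. N1 carries the second methyl group of the azimine. In the alkene `[CH2:2]=[C:9](C)C`, C9 bears two methyl groups and C2 is a methylene end with two hydrogens, and a double bond joins these two carbons. Two bonds form: N1-C2 joins the methyl-bearing end of the azimine to the methylene end, and N7-C9 joins the acetyl-bearing end to the carbon with the two methyl groups. N1-N8 drops to a single bond, and C2-C9 drops to a single bond. The product `CC(=O)[N:7]1[N:8](C)[N:1](C)[CH2:2][C:9]1(C)C` is a neutral five-membered ring, with the atoms in the sequence N7, N8, N1, C2, C9.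

A barrier is counted from the separated molecules; nothing was optimised in a solvent model: the gas-phase geometries are kept, and the energy in such a model is computed on them as they are; one level serves throughout, B3LYP-D3(BJ)/def2-SVP, and the energies are electronic. In the gas phase this step's barrier is 8.3 kcal/mol; in a conductor-like polarizable continuum model of toluene it is 10.2 kcal/mol: the change of medium shifts the barrier by +1.9 kcal/mol. Across the 203 steps counted in this class, this change of medium moves the barrier by +2.3 kcal/mol in the median; +1.0 kcal/mol to +3.5 kcal/mol covers eight of ten steps; this step belongs to those counted and lies within that span. If a further step of this class is in question, the barrier in the conductor-like model of toluene is estimated as the one in the gas phase plus 2.3 kcal/mol; the margin that goes with the estimate is 1.3 kcal/mol, the span's greatest distance from the median; the margin tells how well the one medium's barrier can stand in for the other's, nothing on the continuum model's accuracy; the margin of this class is larger than half of its median shift (1.3 kcal/mol against 2.3 kcal/mol): in eight of ten counted steps the barrier shifts the same way, by +1.0 kcal/mol at one end and +3.5 kcal/mol at the other. This step's barrier by the rule is 8.3 kcal/mol plus 2.3 kcal/mol, which is 10.6 kcal/mol, while the conductor-like model of toluene gives 10.2 kcal/mol, so that 0.4 kcal/mol lies between the two, inside the margin; had nothing been added, 1.9 kcal/mol would lie between the two. With the geometries unchanged, a better level, ωB97M-V/def2-TZVP, gives this step a gas-phase barrier of 15.9 kcal/mol.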